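Question: what number is the barrier of this cycloaddition, counted from which starting point and at which level?

In `FC(F)(F)/[CH:2]=[CH:7]/[CH:4]=[O:8]` the trifluoromethyl group sits on C2, C2 is double-bonded to C7, and C7 is joined to C4, the aldehyde carbon that carries O8. In `C1CC[C:6](=[CH2:1])C1` the ring carbon C6 bears the methylene end C1 through a double bond. The reaction as drawn is `FC(F)(F)/[CH:2]=[CH:7]/[CH:4]=[O:8].C1CC[C:6](=[CH2:1])C1>>FC(F)(F)[C@@H:2]1[CH:7]=[CH:4][O:8][C:6]2(CCCC2)[CH2:1]1`. The step drawn here, read from left to right, is a hetero-Diels-Alder reaction of a heterodiene with an alkene. The bonds C2-C1 and O8-C6 form. C7-C4 rises to a double bond. Each of C2-C7, C4-O8 and C1-C6 drops to a single bond.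

The forecaster reasoned that the trifluoromethyl group and the carbonyl make the heterodiene strongly electron-poor. The forecaster thought that the two alkyl arms of the ring make the alkene electron-rich at C1. It expected this pairing to keep the barrier moderate for a thermal step between neutral partners. The forecaster expected a further cost because the enal would have to take up its less stable planar form. It expected the trifluoromethyl group to trim the barrier a little. The forecaster reasoned that two pi bonds are traded for two single bonds, one of them a carbon-oxygen bond. It thought that losing the carbonyl pi bond costs more than losing that of an ordinary alkene; it expected less energy to be released than in an all-carbon cycloaddition.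

To put numbers on this, here the level is ωB97M-V/def2-TZVP//B3LYP-D3(BJ)/def2-SVP in the gas phase, energies are told in electronic energy and a barrier is measured from the separated molecules, save where something else is named. The calculation gives a 17.1 kcal/mol barrier at ωB97M-V/def2-TZVP//B3LYP-D3(BJ)/def2-SVP in the gas phase, in electronic energy, above the separated molecules. On the height of that climb, the blind forecast of 23.0 kcal/mol for the barrier in electronic energy above the separated molecules at ωB97M-V/def2-TZVP//B3LYP-D3(BJ)/def2-SVP in the gas phase proved 5.9 kcal/mol too high.

The minimum at the reactant end of the path offers a second starting point, the complex that the two partners form. The same saddle point has a 20.2 kcal/mol barrier at ωB97M-V/def2-TZVP//B3LYP-D3(BJ)/def2-SVP in the gas phase, in electronic energy, above the complex of the two partners. Counted from the complex of the two partners the barrier in electronic energy at B3LYP-D3(BJ)/def2-SVP in the gas phase is 6.2 kcal/mol higher than counted from the separated molecules. One caution: in a basis of this size each partner borrows the other's basis functions once the two are close, which lowers the complex and the transition state by a few kcal/mol against the separated molecules (basis-set superposition).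

The method is the next thing to vary. Keeping the structures of the saddle point and of the minima on both sides as B3LYP-D3(BJ)/def2-SVP gave them, the barrier in electronic energy above the separated molecules in the gas phase is 8.7 kcal/mol at B3LYP-D3(BJ)/def2-SVP, 15.7 kcal/mol at ωB97X-D/6-311+G(d,p), 12.7 kcal/mol at ωB97X-D/def2-SVP and 17.1 kcal/mol at ωB97M-V/def2-TZVP. The shift against the geometry's own level comes next. In electronic energy in the gas phase, the change from B3LYP-D3(BJ)/def2-SVP to ωB97X-D/def2-SVP//B3LYP-D3(BJ)/def2-SVP raises the barrier, counted from the separated molecules, by 4.0 kcal/mol. Likewise, in electronic energy in the gas phase, the change from B3LYP-D3(BJ)/def2-SVP to ωB97X-D/6-311+G(d,p)//B3LYP-D3(BJ)/def2-SVP raises the barrier, counted from the separated molecules, by 7.0 kcal/mol.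

The step leads on to the product `FC(F)(F)[C@@H]1C=COC2(CCCC2)C1`. The step shows a -39.7 kcal/mol reaction energy at ωB97M-V/def2-TZVP//B3LYP-D3(BJ)/def2-SVP in the gas phase, in electronic energy, between the separate, relaxed molecules of the two sides. The blind forecast of -20.0 kcal/mol for the reaction energy in electronic energy between the separate, relaxed molecules of the two sides at ωB97M-V/def2-TZVP//B3LYP-D3(BJ)/def2-SVP in the gas phase proved 19.7 kcal/mol too high. The step has a -36.5 kcal/mol reaction energy at ωB97M-V/def2-TZVP//B3LYP-D3(BJ)/def2-SVP in the gas phase, in electronic energy, between the minima at the two ends of the path. The path has a -33.4 kcal/mol reaction energy at B3LYP-D3(BJ)/def2-SVP in the gas phase, in electronic energy, between the minima at the two ends of the path.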